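In the reactant `C[c:7]1[n:5][n:9][n:4](C(F)F)[n:3]1`, a methyl group sits on C7 and a difluoromethyl group sits on N4. These two substituents are the only groups on the ring. The ring has five members: four nitrogen atoms and one carbon atom. Round the ring the atoms run C7, N5, N9, N4, N3 and back to C7. C7 thus has three neighbours: N5 and N3 in the ring and the methyl carbon outside it. N4 also has three neighbours: N9 and N3 in the ring and the carbon of the difluoromethyl group, which bears two fluorine atoms and one hydrogen atom. N3, N5 and N9 carry no substituent.

The reaction as drawn is `C[c:7]1[n:5][n:9][n:4](C(F)F)[n:3]1>>C[C:7]#[N+:3][N-:4]C(F)F.[N:5]#[N:9]`. In this one step C7-N5 breaks and N4-N9 breaks, so the ring opens into two fragments. N5 and N9 make up the first fragment, dinitrogen `[N:5]#[N:9]`, in which N9-N5 rises to a triple bond. C7, N3 and N4 stay in the second fragment, the open chain `C[C:7]#[N+:3][N-:4]C(F)F`, in which C7-N3 rises to a triple bond. The chain runs from the methyl carbon through C7, N3 and N4 to the difluoromethyl carbon. Each substituent stays on its original atom, with the methyl group on C7 and the difluoromethyl group on N4. In the chain, C7 has two neighbours, the methyl carbon and N3, and N4 has two, N3 and the difluoromethyl carbon. As drawn, N3 carries a formal positive charge and N4 a formal negative charge.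

As drawn, this reaction is a loss of dinitrogen from a 2,5-disubstituted tetrazole to a nitrile imine; a card of that class is counted over 39 such reactions that we have computed ourselves, each with a path that joins its two ends; all of them have an acceptor group, an alkyl group or a substituted alkyl group as their varied group. A barrier counts from the minimum at the reactant end of the path; all energies are electronic, at ωB97M-V/def2-TZVP//B3LYP-D3(BJ)/def2-SVP in the gas phase. The card's barriers have a median of 51.5 kcal/mol; eight of ten lie between 45.7 kcal/mol and 52.9 kcal/mol. As an estimate for a member left out, the median of the others has a mean absolute error of 2.3 kcal/mol; for 79% of the members it lies within two kcal/mol. Made without this reaction, the estimate is 51.5 kcal/mol. Computed for this reaction itself, the barrier is 41.4 kcal/mol. That lies under the lower end of the span of the card's middle eight tenths. The estimate missed by 10.1 kcal/mol, too high; that is larger than the card's mean error of 2.3 kcal/mol. At the saddle point, for C7-N5 the card's middle eight tenths run from 1.78 Å to 1.83 Å, the card's estimate is 1.81 Å, the calculated length 1.77 Å; for N4-N9 the card's middle eight tenths run from 2.13 Å to 2.26 Å, the card's estimate is 2.16 Å, the calculated length 2.14 Å. By how far its bonds have changed, this is a late transition state.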